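Look at the groups on the two reacting carbons, which you can read straight off the drawing: each carbon carries an amino group, a hydroxyl group and one hydrogen, and the two carbons are bonded to each other. Here is the reaction as drawn: `N[C@@H:6]([OH:3])[C@@H:2](N)[OH:1]>>N[C@H:6]([OH:1])[C@H:2](N)[OH:3]`. The steps classed with this one are steps that start from one molecule, taken from two public data sets and computed anew; they share one pattern of bonds with it: two carbon-oxygen bonds form and two carbon-oxygen bonds break. The sorting looks at the changing bonds and at which of them share an atom, at nothing beyond in the molecule; the members hold up to 9 non-hydrogen atoms.

What is the molecule, then? You have a chain of two carbons, C6 joined to C2, and both carbons are stereocentres. The hydroxyl oxygen O3 sits on C6, the hydroxyl oxygen O1 sits on C2, and each carbon also bears its own amino group. Which bonds have to change? Compare the labelled oxygens on the two sides of the arrow. The bonds C2-O1 and C6-O3 break, and the bonds C2-O3 and C6-O1 form. How are the reacting atoms connected at the saddle point? There C2, O1, C6 and O3 form a ring of four atoms. And what is new in the product? C2 now bears O3 and C6 now bears O1, and the drawing gives each of the two carbons the opposite configuration. The product as drawn is the mirror image of the reactant.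

The two barriers are taken from the minimum at the reactant end of the path; one level serves throughout, B3LYP-D3(BJ)/def2-SVP, for geometries and harmonic frequencies too; free energies are for an ideal gas at 1 atm, 298.15 K; in this class one molecule passes through the saddle point. A Gibbs free energy of activation adds to the electronic barrier the changes in zero-point energy, thermal enthalpy and, times minus the temperature, entropy. This step's barrier goes from 87.9 kcal/mol in electronic energy to 82.3 kcal/mol in free energy: by -5.6 kcal/mol. By itself the entropy term is -1.5 kcal/mol: on one molecule's way to the saddle point, translation and nearly all rotation stay as they were. 127 of this class's steps give a median correction of -3.5 kcal/mol; their middle four fifths span -4.9 kcal/mol to -2.6 kcal/mol; the step told here lies under that range. For a further step of the class: its electronic barrier less 3.5 kcal/mol, margin 1.4 kcal/mol: enough in at least four of five counted steps. Applied here the rule yields 84.4 kcal/mol, the calculation 82.3 kcal/mol; that leaves 2.1 kcal/mol, which is outside the margin.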